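`Cc1cccc[c:2]1[O:8]/[C:3](C)=[N:5]/C>>Cc1cccc[c:2]1[N:5](C)[C:3](C)=[O:8]`

`CCC(=O)c1cccc[c:2]1[O:8]/[C:3](C)=[N:5]/C>>CCC(=O)c1cccc[c:2]1[N:5](C)[C:3](C)=[O:8]`

The pair shown is made of two reactions of a single class: each time, from left to right as drawn, a Chapman rearrangement.

Both reactions turn on the same four atoms, and those are what I look at straight away: the ring carbon C2, the oxygen O8, the carbon C3 and the nitrogen N5. Both reactions also have a methyl group on C3 and a methyl group on N5, and neither of these is the group that differs. On the left-hand side of each reaction stands an imidate: the benzene ring is tied through C2 to O8, and O8 is tied to C3, which carries a double bond to N5. On the right-hand side stands a tertiary amide: the ring is tied through C2 to N5, and N5 is tied to the carbonyl carbon C3, with O8 as the carbonyl oxygen. C2-N5 is the new bond on the right-hand side, and C2-O8 breaks. In the link of O8, C3 and N5, O8-C3 rises to a double bond and C3-N5 drops to a single bond.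

The one group that differs stands on the ring carbon next to C2. In the methyl member it is a methyl group; in the propanoyl member it is a propanoyl group, a ketone carbonyl joined to the ring through its carbon and carrying an ethyl group. On both sides of each reaction this group sits next to C2, an atom whose bonds change, and on no such atom itself. On the left-hand side, its ring neighbour C2 holds O8; on the right-hand side, C2 holds N5.

Right-hand side less left-hand side, taken between the reactant and the product, each at its lowest located minimum: that is either member's reaction energy; what is compared throughout is the reaction energy at B3LYP-D3(BJ)/def2-SVP in the gas phase; reactants and products keep the structures optimised at B3LYP-D3(BJ)/def2-SVP, where their harmonic frequencies are computed as well; lower means more negative or less positive, and a lower member is named only where the two differ by more than 1.0 kcal/mol; free energy is meant at 298.15 K, with each molecule as an ideal gas at 1 atm.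

Taken in electronic energy, the reaction energy is -20.8 kcal/mol in the methyl member's case and -19.5 kcal/mol in the propanoyl member's, so that the methyl member lies 1.3 kcal/mol lower.

In free energy, -20.0 kcal/mol is computed as the reaction energy of the methyl member, -18.3 kcal/mol as that of the propanoyl member; the two differ by 1.7 kcal/mol, with the methyl member the lower.

The propanoyl member's reaction energy less the methyl member's equals the energy of an exchange on paper, in which the propanoyl member's reaction runs forwards and the methyl member's backwards.

The methyl member's reaction energy shifts by +0.8 kcal/mol between electronic energy and free energy; the propanoyl member's shifts by +1.2 kcal/mol; with its sign, the difference is +1.3 kcal/mol before and +1.7 kcal/mol after the change, 0.4 kcal/mol apart.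

For this class the count runs over 178 pairs, which draw on 132 reactions: this change of the kind of energy shifts a reaction energy by 1.0 kcal/mol and the difference within a pair by 0.5 kcal/mol, median sizes; in eight pairs out of ten the difference changes by at most 0.9 kcal/mol; of 67 pairs with a lower member in electronic energy, that member is still the lower in free energy in 55, the other one in none, and the call is too close in 12; this pair is one of the pairs counted for the class.

For a pair of the class that was not counted, take the difference in free energy to be its value in electronic energy: within 0.9 kcal/mol of that value eight times out of ten; the lower member stays the lower in 55 of 67 pairs that can be ranked; single reaction energies are shifted at least twice as much, 1.0 kcal/mol against 0.5 kcal/mol in the median; whether the harmonic treatment is right in itself, these counts do not say.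

Carried over unchanged, this pair's difference would be off by 0.4 kcal/mol, within the 0.9 kcal/mol allowed; in electronic energy as in free energy, the lower reaction energy belongs to the methyl member.

How often such an estimate holds was counted on some computed cases of the class; for further cases it may hold less often.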